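`Fc1cc(F)cc([CH2:3][OH:5])c1.C[N:1]=[CH2:9]>>Fc1cc(F)cc([CH:3]=[O:5])c1.C[NH:1][CH3:9]`

`C1CC1[CH2:3][OH:5].C[N:1]=[CH2:9]>>C1CC1[CH:3]=[O:5].C[NH:1][CH3:9]`

The pair shown is made of two reactions of a single class: each time, from left to right as drawn, an uncatalysed transfer of two hydrogens from an alcohol to an imine.

The same imine, `[CH2:9]=[N:1]C`, stands on the left-hand side of both reactions, and the same amine, `C[NH:1][CH3:9]`, stands on the right-hand side. The 3,5-difluorophenyl member has the alcohol `[OH:5][CH2:3]c1cc(F)cc(F)c1` on its left-hand side and the aldehyde `[O:5]=[CH:3]c1cc(F)cc(F)c1` on its right-hand side. The cyclopropyl member has the alcohol `[OH:5][CH2:3]C1CC1` on its left-hand side and the aldehyde `[O:5]=[CH:3]C1CC1` on its right-hand side. The bond changes are the same in both members. On the right-hand side, H3-C9 and H5-N1 are new bonds. H3-C3 and O5-H5 are gone. C3-O5 rises to a double bond, and C9-N1 drops to a single bond. The one group that is changed is the group on C3: a 3,5-difluorophenyl group in the 3,5-difluorophenyl member and a cyclopropyl group in the cyclopropyl member. On both sides of each reaction this group sits directly on C3, an atom whose bonds change. In the 3,5-difluorophenyl group, the two fluorine atoms stand further off, on ring carbons that are not bonded to the ring carbon attached to C3.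

A difference of 1.0 kcal/mol or less is too close to call; above that, the lower reaction energy is the more negative or less positive one; the four reaction energies are computed at B3LYP-D3(BJ)/def2-SVP for the gas phase; both reaction energies are defined alike: the difference between the separate, relaxed molecules of the two sides, with the left-hand side subtracted; neither kind of energy has structures of its own: structures and harmonic frequencies are those of B3LYP-D3(BJ)/def2-SVP; the conditions behind a free energy are an ideal gas at 1 atm for each molecule, and 298.15 K. The reaction energies in electronic energy are -11.6 kcal/mol (the 3,5-difluorophenyl member) and -12.3 kcal/mol (the cyclopropyl member); the two differ by 0.7 kcal/mol: too close to call. The 3,5-difluorophenyl member has a reaction energy of -11.2 kcal/mol in free energy, the cyclopropyl member one of -12.3 kcal/mol: a difference of 1.1 kcal/mol, and the cyclopropyl member lies lower. Subtracting the 3,5-difluorophenyl member's reaction energy from the cyclopropyl member's gives the energy of a formal exchange: the cyclopropyl member's reaction forwards, the 3,5-difluorophenyl member's backwards. The 3,5-difluorophenyl member's reaction energy shifts by +0.4 kcal/mol between electronic energy and free energy; the cyclopropyl member's shifts by 0.0 kcal/mol; that takes the difference from -0.7 kcal/mol to -1.1 kcal/mol: a change of 0.4 kcal/mol. For this class the count runs over 133 pairs, which draw on 123 reactions: one reaction energy shifts by 0.5 kcal/mol and a pair's difference by 0.3 kcal/mol (median sizes); in eight pairs out of ten the difference changes by 0.8 kcal/mol at most; of 91 pairs with a lower member in electronic energy, that member is still the lower in free energy in 87, the other one in none, and the call is too close in 4; the pairs counted for the class include this pair. For a pair of the class that was not counted, take the difference in free energy to be its value in electronic energy: within 0.8 kcal/mol of that value eight times out of ten; in 87 of the 91 ranked pairs the lower member stays the same; single reaction energies are shifted more, but less than twice as much: 0.5 kcal/mol against 0.3 kcal/mol in the median; the counts compare one setting with the other and give no verdict on the harmonic treatment. For this pair the rule is off by 0.4 kcal/mol, a miss within the 0.8 kcal/mol that covers eight pairs in ten; and a ranking is possible in free energy (the cyclopropyl member lower) but not in electronic energy.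

How often such an estimate holds was counted on some computed cases of the class; for further cases it may hold less often.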